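`C[C:3](=[N:1]/N)/[C:6](C)=[CH:5]/O`

On first seeing the structures, the forecaster thought of a four-electron ring closure along the chain N1, C3, C6, C5. The forecaster reasoned that the two ends of the chain would have to twist out of conjugation while the new bond was still weak. It reasoned that the open chain should be the comfortable form and that the small ring should sit above it in energy. The forecaster argued that the amino group on N1 and the hydroxyl group on C5 would both push electron density toward the ends of the forming bond, so that no polarisation would be expected to help the closure. In the forecaster's view the nitrogen might act as a fair nucleophile and could take something off the cost. The forecaster concluded that the barrier should still be a costly one, that the forming bond should still be stretched at the saddle point, and that the transition state would be late, since the ring was expected to be the form of higher energy.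

Now the structures themselves, for my own bookkeeping. The reactant is `CC(=N/N)/C(C)=C/O`, with labels `C[C:3](=[N:1]/N)/[C:6](C)=[CH:5]/O`, and the product is `C[C:6]1=[C:3](C)[N:1](N)[CH:5]1O`. N1 carries the amino group, C5 carries the hydroxyl group, and C3 and C6 each carry a methyl group. C5-N1 forms, which closes a ring of four atoms. C6-C5 drops to a single bond. C3-C6 rises to a double bond. C3-N1 drops to a single bond. The reacting atoms at the transition state are these same four.

What does the saddle point look like? On the course of the path, the path runs in one stage. The geometry from the calculation has C5-N1 measuring 2.13 Å at the transition state, and the ring ends up with C5-N1 measuring 1.54 Å at the product end of the path. A note on definitions ahead of the electronic detail: charges are IAO charges and bond orders are Wiberg bond orders in the IAO basis, at B3LYP-D3(BJ)/def2-SVP. For the new bond the calculation gives a C5-N1 bond order of 0.47 at the transition state, and C5-N1 has covered 50% of the way to its product bond order. Around the rest of the ring the calculation gives a C6-C5 bond order of 1.23, a C3-C6 bond order of 1.53 and a C3-N1 bond order of 1.28. The charges at the two ends are worth writing down as well. The carbon end goes from a charge of 0.04 e on C5 at the reactant end of the path to a charge of 0.13 e on C5 at the transition state. The nitrogen end goes from a charge of -0.20 e on N1 at the reactant end of the path to a charge of -0.27 e on N1 at the transition state.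

How high is the climb? The convention for these notes: unless something else is named, an energy here is an electronic energy at ωB97M-V/def2-TZVP on geometries from B3LYP-D3(BJ)/def2-SVP in the gas phase, and a barrier is counted from the minimum at the reactant end of the path. According to the calculation, the same saddle point gives a barrier in electronic energy above the minimum at the reactant end of the path in the gas phase of 55.7 kcal/mol at B3LYP-D3(BJ)/def2-SVP, 56.9 kcal/mol at M06-2X/def2-TZVP and 54.5 kcal/mol at ωB97M-V/def2-TZVP. For the step as a whole the calculation gives a reaction energy of 15.1 kcal/mol in electronic energy between the minima at the two ends of the path at ωB97M-V/def2-TZVP//B3LYP-D3(BJ)/def2-SVP in the gas phase.

That leaves the guesses, one at a time. On the length of the new bond: the blind forecast of 2.05 Å for C5-N1 at the transition state came out 0.08 Å too short, which counts as a hit. On where the saddle point lies along the path: the blind forecast that the transition state would be late does not hold: this is a central transition state. On the height: the blind forecast of 39.0 kcal/mol for the barrier in electronic energy above the minimum at the reactant end of the path at ωB97M-V/def2-TZVP//B3LYP-D3(BJ)/def2-SVP in the gas phase came out 15.5 kcal/mol too low.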